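Which groups sit on the reacting atoms? The drawing holds the answer: `O=c1o[cH:3][cH:7][cH:1][c:4]1C(F)(F)F.COB(OC)[C:6]#[CH:8]>>COB(OC)[C:6]1=[CH:8][C@:4]2(C(F)(F)F)C(=O)O[C@H:3]1[CH:7]=[CH:1]2`.

As drawn, from left to right, this step is a Diels-Alder reaction of a 2-pyrone with an alkyne.

What stands at the reacting atoms of the pyrone? The pyrone, `O=c1o[cH:3][cH:7][cH:1][c:4]1C(F)(F)F`, is a six-membered ring of five carbons and one oxygen, with a carbonyl carbon bonded to the ring oxygen. C3 bears a hydrogen and is bonded to the ring oxygen. C4 bears the trifluoromethyl group and is bonded to the carbonyl carbon. C7 and C1 link these two atoms, and each bears a hydrogen.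

What stands at the reacting atoms of the alkyne? In `[CH:8]#[C:6]B(OC)OC`, C6 bears a boron atom, and that boron carries two methoxy groups. C8, the other alkyne carbon, bears a hydrogen.

Which bonds form? Two bonds form, both between the two molecules: C4-C8 and C3-C6. The carbon with the trifluoromethyl group is joined to the carbon with the hydrogen, and the carbon beside the ring oxygen is joined to the carbon with the boron.

Which bonds change within each molecule? C4-C1 drops to a single bond, and C7-C3 drops to a single bond. C1-C7 rises to a double bond. C8-C6, a triple bond in the alkyne, is a double bond in the product. No bond breaks.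

What is new in the product? In `COB(OC)[C:6]1=[CH:8][C@@:4]2(C(F)(F)F)[CH:1]=[CH:7][C@@H:3]1OC2=O`, C4 and C3 are bridgeheads, linked by three bridges of two atoms each: C8-C6, C1-C7, and the carbonyl carbon with the ring oxygen. C4 now bears four carbons.

Geometries from B3LYP-D3(BJ)/def2-SVP; on them electronic energies in the gas phase, barriers from the separated molecules. +4.6 kcal/mol: by so much this step's barrier moves from B3LYP-D3(BJ)/def2-SVP, 14.5 kcal/mol, to ωB97M-V/def2-TZVP, 19.1 kcal/mol. The 30 steps of its class computed alike show +4.7 kcal/mol in the median for that change, eight of ten between +4.1 kcal/mol and +7.1 kcal/mol: this step lies inside that span. In eight of ten or more of these steps the class's median, added to the barrier at B3LYP-D3(BJ)/def2-SVP, gave the barrier at ωB97M-V/def2-TZVP to within 2.4 kcal/mol: on a next step of the class computed alike allow for that much. This step's own sum, 19.2 kcal/mol, misses its barrier at ωB97M-V/def2-TZVP by 0.1 kcal/mol: within the allowance; with nothing added the two barriers lie 4.6 kcal/mol apart; this step is itself among the 30 steps counted.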